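Start with what sits on the reacting atoms as drawn. `O=[C:3]=[CH:7]Cl` is a chloroketene: C7 carries a chlorine and a hydrogen and is double-bonded to C3, and C3 carries its oxygen and nothing else. `Fc1cc(F)cc([CH:4]=[O:5])c1` is an aldehyde: C4 carries O5 as its carbonyl oxygen, one hydrogen and a benzene ring with two fluorines on it, both meta to C4. Neither partner has anything on C3 or O5 beyond what is drawn, so every group of interest stands on C7 or C4.

Put the two molecules side by side and the reacting atoms pair up. C7-C4 forms and C3-O5 forms. C7-C3 drops to a single bond and C4-O5 drops to a single bond. For the cis lactone, the labelled step is `O=[C:3]=[CH:7]Cl.Fc1cc(F)cc([CH:4]=[O:5])c1>>O=[C:3]1[C@@H:7](Cl)[C@@H:4](c2cc(F)cc(F)c2)[O:5]1`. The product is a lactone with a four-membered ring.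

The fork lies in the stereochemistry. C7 and C4 both become stereocentres, and the same bonds change on both paths, each of which goes by the name of its product. The cis lactone path ends in `O=[C:3]1[O:5][C@H:4](c2cc(F)cc(F)c2)[C@@H:7]1Cl`, and the trans lactone path ends in `O=[C:3]1[O:5][C@H:4](c2cc(F)cc(F)c2)[C@H:7]1Cl`. The chlorine on C7 and the ring on C4 stand on the same side of the new ring in the cis lactone and on opposite sides in the trans lactone.

From the structures alone, what should separate the two? The forecaster reasoned that the two fluorines would help both paths equally. It argued that they would do nothing to tell the paths apart. The forecaster thought that the chlorine would be small enough for the ring to lie over the ketene end. It expected some stabilizing contact between the ring and the carbon bearing the chlorine in the arrangement leading to the cis lactone. In the arrangement leading to the trans lactone, the ring would gain nothing beyond relief from a minor contact. The forecaster expected that the cis lactone path would have the lower barrier, and it guessed a size for the gap as well.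

Now the energies. Unless something else is named, an energy here is an electronic energy at ωB97M-V/def2-TZVP on geometries from B3LYP-D3(BJ)/def2-SVP in the gas phase, and a barrier is counted from the separated molecules. The blind forecast that the cis lactone path would have the lower barrier does not hold: the barrier in electronic energy above the separated molecules at ωB97M-V/def2-TZVP//B3LYP-D3(BJ)/def2-SVP in the gas phase on the trans lactone path, 16.6 kcal/mol, is lower than that on the cis lactone path, 19.1 kcal/mol. On the size of the gap, the blind forecast of 1.5 kcal/mol for the gap by which the cis lactone path would lie below the other, both barriers taken in electronic energy above the separated molecules at ωB97M-V/def2-TZVP//B3LYP-D3(BJ)/def2-SVP in the gas phase, came out 4.0 kcal/mol too large.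

Side by side, the barrier in electronic energy above the separated molecules at ωB97M-V/def2-TZVP//B3LYP-D3(BJ)/def2-SVP in the gas phase of the trans lactone path lies 2.5 kcal/mol below that of the cis lactone path. The trans lactone path is favoured over the cis lactone path, of the paths computed. A second pair of barriers comes from the geometry calculations themselves, and there the barrier in electronic energy above the separated molecules at B3LYP-D3(BJ)/def2-SVP in the gas phase on the cis lactone path, 13.1 kcal/mol, is higher than that on the trans lactone path, 10.0 kcal/mol. What about the two lactones themselves? The reaction energy in electronic energy between the separate, relaxed molecules of the two sides at ωB97M-V/def2-TZVP//B3LYP-D3(BJ)/def2-SVP in the gas phase on the cis lactone path, -34.8 kcal/mol, and that on the trans lactone path, -35.2 kcal/mol, are about the same.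

Next come the two transition states and the bonds being made in them. The bond orders are of Wiberg's kind, in the IAO basis and the charges are IAO charges, at B3LYP-D3(BJ)/def2-SVP. The transition state is early in both paths. The optimised structure on the cis lactone path has lengths of 2.46 Å for C7-C4 and 1.72 Å for C3-O5 at the transition state of the cis lactone path. At the transition state of the cis lactone path, C3-O5 is further along than C7-C4. The optimised structure on the trans lactone path has lengths of 2.58 Å for C7-C4 and 1.65 Å for C3-O5 at the transition state of the trans lactone path. C3-O5 is further along than C7-C4 at the transition state of the trans lactone path. Across the pair, C7-C4 at the transition state of the cis lactone path, 2.46 Å, is shorter than that bond at the transition state of the trans lactone path, 2.58 Å. For the other new bond, C3-O5 at the transition state of the trans lactone path, 1.65 Å, is shorter than that bond at the transition state of the cis lactone path, 1.72 Å.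

The charges on the two atoms of that bond come next. On the oxygen, the charge on O5 at the transition state of the cis lactone path, -0.38 e, is more negative than that at the transition state of the trans lactone path, -0.31 e. On its partner carbon, the charge on C3 at the transition state of the cis lactone path, 0.44 e, and that at the transition state of the trans lactone path, 0.43 e, are about the same.

Does the C3-O5 distance at the transition state go along with the barrier here?

In this pair the lower barrier in electronic energy above the separated molecules at ωB97M-V/def2-TZVP//B3LYP-D3(BJ)/def2-SVP in the gas phase goes with the shorter C3-O5 distance at the transition state.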